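`C[N+:7](C)(C)[N-:6][C:3](=[O:9])[CH2:5]c1cccnc1`

At the reactant end of the path, the molecule is drawn with two neighbouring nitrogens of opposite formal charge. N7 carries three methyl groups and a formal positive charge. N6 is bonded to N7 and to the acyl carbon C3, and it carries a formal negative charge. C3 is double-bonded to O9 and singly bonded to the methylene carbon C5, and C5 is attached to a six-membered ring with one ring nitrogen. The reaction as drawn is `C[N+:7](C)(C)[N-:6][C:3](=[O:9])[CH2:5]c1cccnc1>>C[N:7](C)C.c1cncc([CH2:5][N:6]=[C:3]=[O:9])c1`. The step drawn here, read from left to right, is a Curtius-type rearrangement of an N-acyl aminimide, the carbon group passing from the acyl carbon to nitrogen as the tertiary amine leaves.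

Reading the two sides of the arrow atom by atom, C5 starts on C3 and ends on N6. N7 leaves with its three methyl groups as the neutral amine `C[N:7](C)C`, and the remaining atoms make up `[O:9]=[C:3]=[N:6][CH2:5]c1cccnc1`, in which the chain runs from C5 through N6 and C3 to O9. One bond forms, C5-N6, and two bonds break, C5-C3 and N6-N7. N6 thus exchanges N7 for C5 as a bonding partner. In the drawing, C3-N6 rises to a double bond.

For what comes next, unless something else is named, an energy here is an electronic energy at B3LYP-D3(BJ)/def2-SVP in the gas phase and a barrier is counted from the minimum at the reactant end of the path. Throughout, charges are IAO charges and bond orders are Wiberg bond orders in the IAO basis. The atoms to look at are C5, C3, N6 and N7. Once 2% of the stretch of the path in which the bonds change lies behind, the electronic energy at B3LYP-D3(BJ)/def2-SVP in the gas phase has come to 10.0 kcal/mol above the minimum at the reactant end of the path; C5-N6 measures 2.35 Å (bond order 0.03), C5-C3 measures 1.58 Å (0.89), N6-N7 measures 1.64 Å (0.84).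

Where on this stretch does the transition state lie? 43% of the stretch of the path in which the bonds change lies before the transition state. Judged by how far the bond changes have come at the transition state, 52% on average (under 40% early, over 60% late), the transition state is central; the per cent of the stretch says where it lies on the way, which is another measure. How high is the climb to it? The path has a barrier of 31.9 kcal/mol in electronic energy above the minimum at the reactant end of the path at B3LYP-D3(BJ)/def2-SVP in the gas phase. Beside it stands a barrier of 37.5 kcal/mol in electronic energy above the minimum at the reactant end of the path at ωB97M-V/def2-TZVP//B3LYP-D3(BJ)/def2-SVP in the gas phase.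

Do the bonds change together or one after the other? Along the path N6-N7 changes before C5-N6. Where on the stretch does each bond make its change? C5-N6 has made half of its change by 58% of the stretch of the path in which the bonds change, C5-C3 has made half of its change by 41% of that stretch and N6-N7 has made half of its change by 30% of that stretch. Which bond has come further at the transition state? N6-N7 is further along than C5-N6 at the transition state, and at the transition state, C5-C3 is less advanced than N6-N7. The path has a single stage.

C5, C3, N6 and N7 remain the atoms to look at. Once 49% of the stretch of the path in which the bonds change lies behind, the electronic energy at B3LYP-D3(BJ)/def2-SVP in the gas phase has come to 30.9 kcal/mol above the minimum at the reactant end of the path; C5-N6 measures 2.03 Å (bond order 0.38), C5-C3 measures 1.91 Å (0.35), N6-N7 measures 2.27 Å (0.17). The point at 49% of that stretch is not the path's end: its energy stands 55.6 kcal/mol above the minimum at the product end of the path. The calculation arrives at a reaction energy that comes to -24.7 kcal/mol in electronic energy between the minima at the two ends of the path at B3LYP-D3(BJ)/def2-SVP in the gas phase.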